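`Fc1c(F)c(F)c(/[CH:6]=[CH:4]\[CH2:5][O:7][C:1](C(F)(F)F)=[NH:8])c(F)c1F`

The bonds to be made and broken, N8-C6 and O7-C5, belong to this reaction: `Fc1c(F)c(F)c(/[CH:6]=[CH:4]\[CH2:5][O:7][C:1](C(F)(F)F)=[NH:8])c(F)c1F>>Fc1c(F)c(F)c([C@H:6]([NH:8][C:1](C(F)(F)F)=[O:7])[CH:4]=[CH2:5])c(F)c1F`. The step drawn here, read from left to right, is a [3,3]-sigmatropic rearrangement of an allylic imidate to an amide (the Overman type). The reactant is a trifluoroacetimidate of an allylic alcohol. Its imidate carbon C1 carries the trifluoromethyl group, a double bond to N8 and a single bond to O7, and N8 bears one hydrogen. O7 is joined to the methylene carbon C5, and C5 is joined to C4. C4 and C6 are the two carbons of the alkene, which is drawn cis, with C5 on C4 and the pentafluorophenyl ring on C6; each of these two carbons carries one hydrogen. The product is a trifluoroacetamide whose nitrogen, N8, is bonded to C1, to C6 and to one hydrogen. O7 has lost its link to C5 and stands on C1 as the carbonyl oxygen: C1-O7 rises to a double bond, and N8-C1 drops to a single bond. In the carbon chain, C5-C4 rises to a double bond, and C4-C6 drops to a single bond. C5 is the methylene end of a vinyl group in the product. C6 is a stereocentre there, as drawn, and it bears N8, the pentafluorophenyl ring, the vinyl group and one hydrogen. The comparison is of electronic energies in the gas phase; the geometries come from B3LYP-D3(BJ)/def2-SVP and stay the same at both levels; by reaction energy is meant the difference between the reactant and the product, each at its lowest located minimum. From B3LYP-D3(BJ)/def2-SVP to B3LYP-D3(BJ)/def2-TZVP this step's reaction energy goes from -15.5 kcal/mol to -13.7 kcal/mol; that is a shift of +1.8 kcal/mol. For this class (279 counted steps), shifts run from +0.6 kcal/mol to +2.5 kcal/mol in eight cases of ten, with a median of +1.6 kcal/mol; this step, one of those counted, lies inside that span. For a further step in this class, add 1.6 kcal/mol to the value at B3LYP-D3(BJ)/def2-SVP, and the result estimates its reaction energy at B3LYP-D3(BJ)/def2-TZVP, allowing 1.0 kcal/mol (how far the span above reaches from its median); such a margin covers the move from one level to the other and says nothing of the error left at the second. This step by the rule: -15.5 kcal/mol plus 1.6 kcal/mol comes to -13.9 kcal/mol, where B3LYP-D3(BJ)/def2-TZVP gives -13.7 kcal/mol, a gap of 0.2 kcal/mol, inside the margin.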